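Each molecule on the left carries an amino group on one carbon of a carbon-carbon double bond, and one of them has a hydroxyl group on that same carbon: `N[C:9](O)=[CH2:2].C=[CH:6][NH2:8]>>N[CH:9](O)[CH3:2].C=[C:6]=[NH:8]`. The class of this step gathers steps that start from two molecules, drawn from a public data set and recomputed at one level, in each of which, as here, two carbon-hydrogen bonds form, a carbon-hydrogen bond breaks, a hydrogen-nitrogen bond breaks, a carbon-nitrogen single bond becomes a double bond and a carbon-carbon double bond becomes a single bond. The sorting looks at the changing bonds and at which of them share an atom, at nothing beyond in the molecules; the members hold up to 10 non-hydrogen atoms. In the hydroxyl-bearing molecule, C9 holds both the amino group and the hydroxyl group, and its double-bond partner C2 is a plain methylene end with two hydrogens. In the other molecule, C6 holds one hydrogen, H6, and the amino nitrogen N8, and its double bond runs to an unlabelled methylene carbon. N8 has two hydrogens, and H8 is the one that reacts. The hydrogens that react therefore sit on the neighbouring atoms C6 and N8 of one molecule, and the atoms that receive them are the neighbours C2 and C9 of the other. C6-H6 breaks and C2-H6 forms, which makes C2 a methyl carbon. N8-H8 breaks and C9-H8 forms, and C9 now bears a hydrogen, the amino group, the hydroxyl group and C2. C9-C2 drops to a single bond. N8-C6 rises to a double bond, and C6, now without hydrogen, stands between two double bonds, with one hydrogen left on N8. At the saddle point, C2, C9, H8, N8, C6 and H6 form a ring of six atoms. In this class two molecules meet at the saddle point; level, geometries and harmonic frequencies: B3LYP-D3(BJ)/def2-SVP; ideal gases, 298.15 K, 1 atm each; barriers count from the separated molecules. A Gibbs free energy of activation adds to the electronic barrier the changes in zero-point energy, thermal enthalpy and, times minus the temperature, entropy. This step's barrier goes from 57.0 kcal/mol in electronic energy to 65.2 kcal/mol in free energy: by +8.2 kcal/mol. +12.6 kcal/mol is the entropy term by itself: where two molecules moved and turned freely, one unit does so at the saddle point, and the rest has become vibration. 51 steps counted for the class: a median correction of +8.4 kcal/mol, four in five between +7.5 kcal/mol and +9.2 kcal/mol; this step's correction lies inside that range. To estimate a further step of this class, add 8.4 kcal/mol to its electronic barrier and expect to be within 0.9 kcal/mol, as for at least four in five counted steps. Applied here the rule yields 65.4 kcal/mol, the calculation 65.2 kcal/mol; that leaves 0.2 kcal/mol, which is inside the margin. On the same geometries the more reliable ωB97M-V/def2-TZVP gives this step an electronic barrier of 65.9 kcal/mol.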